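A four-membered carbon ring fused to a benzene ring: the forecaster thought of that small ring straight away. I write the step out: `COC[C@H:5]1[CH2:7][c:2]2[cH:6][cH:3][cH:10][cH:9][c:4]21>>COC/[CH:5]=[c:4]1/[c:2](=[CH2:7])[cH:6][cH:3][cH:10][cH:9]1`.

The step drawn here, read from left to right, is an electrocyclic ring opening of a cyclobutene.

I read the drawing before anything else. C5 carries the methoxymethyl group. C5 is bonded to C7 and to C4. C7 is bonded to C2. C2 and C4 are the two fusion carbons of the benzene ring. The one bond that breaks is C5-C7. On the right side, C5-C4 rises to a double bond and C2-C7 rises to a double bond. The six-membered ring stays, and it is now a diene. That much I can commit to from the structures alone.

I follow the forecaster now. It reasoned that opening the small ring would release the tension of its tight angles. It argued that losing the benzene ring would cost more than that release. The forecaster concluded that the step should be clearly uphill overall. The forecaster judged the methoxymethyl group to be a simple saturated alkyl substituent. Its ether oxygen was thought to be too remote to join the developing double bonds. The forecaster expected the group to weaken the breaking bond a little. That would lower the barrier slightly against the unsubstituted parent. The forecaster pictured C5-C7 stretched past a normal single bond but still unseparated at the transition state. It reasoned that an uphill step should push the transition state toward the product side. It argued that a stretch driven by the ring's tension should keep the transition state from being very late. The forecaster concluded that the transition state would be central.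

I turn to the calculation. How high is the climb? Here the level is ωB97X-D/def2-TZVP//B3LYP-D3(BJ)/def2-SVP in the gas phase, energies are told in electronic energy and a barrier is measured from the minimum at the reactant end of the path, save where something else is named. The calculation gives a barrier that comes to 44.7 kcal/mol in electronic energy above the minimum at the reactant end of the path at ωB97X-D/def2-TZVP//B3LYP-D3(BJ)/def2-SVP in the gas phase. The blind forecast of 36.0 kcal/mol for the barrier in electronic energy above the minimum at the reactant end of the path at ωB97X-D/def2-TZVP//B3LYP-D3(BJ)/def2-SVP in the gas phase turned out 8.7 kcal/mol too low.

I take the energy of the whole step next. The step carries a reaction energy that comes to 18.6 kcal/mol in electronic energy between the minima at the two ends of the path at ωB97X-D/def2-TZVP//B3LYP-D3(BJ)/def2-SVP in the gas phase. The path runs in one stage.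

Now the breaking bond. The optimised structures have C5-C7 at 1.58 Å at the reactant end of the path and C5-C7 at 2.28 Å at the transition state. The forecast of 2.15 Å for C5-C7 turned out 0.13 Å too short, which counts as a hit.

I want the electrons as well as the distances. The charges are IAO charges and the bond orders are of Wiberg's kind, in the IAO basis, at B3LYP-D3(BJ)/def2-SVP. I look at the two ends of the breaking bond and set each atom beside itself. The first end has -0.12 e on C5 at the reactant end of the path and -0.14 e on C5 at the transition state. The second end has -0.25 e on C7 at the reactant end of the path and -0.29 e on C7 at the transition state.

How far have the bonds come? The calculation finds C5-C7 with a bond order of 0.59, and C5-C7 has made 46% of its change in bond order. Toward the exocyclic carbons I see C5-C4 with a bond order of 1.27 and C2-C7 with a bond order of 1.30. Around the fusion carbons and beside them stand C2-C4 with a bond order of 1.25, C9-C4 with a bond order of 1.30 and C2-C6 with a bond order of 1.30. Further round the same ring stand C6-C3 with a bond order of 1.53 and C10-C9 with a bond order of 1.52. The blind forecast that the transition state would be central holds: the saddle point is central.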